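The bonds that have to be broken in `CC(=O)O[C@H]1C[C@@H:4]2[CH:7]=[N:3][C@@:6]1(C)[N:9]=[N:2]2>>CC(=O)O[C@H]1C[CH:4]=[CH:7][N:3]=[C:6]1C.[N:2]#[N:9]` are C6-N9 and N2-C4.

The step drawn here, read from left to right, is a retro-Diels-Alder loss of dinitrogen from the bicyclic adduct of an azine and an alkene.

What is the reactant? It is a bicycle with C4 and C6 as its bridgeheads, and three bridges of two atoms each run between them. In one bridge, N9 stands on C6 and N2 on C4, and the two nitrogens share a double bond. In the second, N3 stands on C6 and C7 on C4, and these two atoms also share a double bond. The third bridge is saturated: a ring carbon with an acetoxy group stands on C6, and a methylene carbon stands on C4. Each of the three rings of this bicycle holds six atoms.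

What do the reacting atoms carry? C6 bears a methyl group and no hydrogen, so its four neighbours are N3, N9, the methyl carbon and the acetoxy carbon. C4 bears one hydrogen, and its neighbours are N2, C7 and the methylene carbon. C7 bears one hydrogen as well. N2, N3 and N9 carry no substituent. The acetoxy group is attached through its single-bonded oxygen to the carbon next to C6, and that carbon also holds one hydrogen and the link to the methylene carbon.

What becomes of the bonds around the breaking pair? N9-N2 rises to a triple bond, and these two atoms leave as dinitrogen. In the ring that stays, C6-N3 rises to a double bond. C4-C7 rises to a double bond as well, and C7-N3 drops to a single bond. No bond forms between atoms that were unbonded in the reactant.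

What is left behind? The organic product is a single ring of six atoms, five carbons and one nitrogen. Going round it from N3, the path runs to C6, which still bears its methyl group, then to the acetoxy carbon, the methylene carbon, C4 and C7, and so back to N3. The acetoxy group stays on its carbon.

How far have C6-N9 and N2-C4 come at the saddle point, and where does this step stand among its like?

Energies are electronic, at B3LYP-D3(BJ)/def2-SVP in the gas phase, counted from the minimum at the reactant end of the path; how far a bond has come means the share made of its change in Wiberg bond order between the path's two ends. 6.3 kcal/mol is the barrier, -35.3 kcal/mol the reaction energy. At the saddle point C6-N9 measures 1.80 Å (bond order 0.58) and N2-C4 measures 1.83 Å (bond order 0.58). At the saddle point the two breaking bonds have come 37% of their way on the mean; its class, 376 steps computed alike, has a median of 39%, with eight of ten from 36% to 42%: this step lies at the lower edge of that span, within a point of its end. Of these steps the half with a reaction energy of -35.3 kcal/mol or under has its saddle points at a median of 38%, the other half at 39%: within a point of each other: in this class the two halves do not part; this step is of the more downhill half. Its class beside two others computed alike, in the order of their median reaction energies; each gives that median and the median of how far the bonds have come at the saddle points: this step's class, 376 steps: -35.3 kcal/mol, 39%; a transfer of two hydrogens from formic acid to an imine, drawn as one step, 109 steps: -19.2 kcal/mol, 49%; a loss of carbon dioxide from a 1,3,4-oxathiazol-2-one to a nitrile sulfide, 237 steps: +8.3 kcal/mol, 62%. Eight of ten or more of the steps of this step's class keep within 3 points of its median; allow for as much on a next step of the class.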